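`C[B:8](C)[C@@H:1]1[CH:6]=[CH:7][CH:4]=[C:2]1c1cccc(Cl)c1`

C1 carries a dimethylboryl group and one hydrogen, and its ring neighbour C2 carries a phenyl ring with a chlorine meta to the point of attachment. The reaction as drawn: `C[B:8](C)[C@@H:1]1[CH:6]=[CH:7][CH:4]=[C:2]1c1cccc(Cl)c1>>C[B:8](C)[C@:2]1(c2cccc(Cl)c2)[CH:1]=[CH:6][CH:7]=[CH:4]1`. The step drawn here, read from left to right, is a [1,5]-sigmatropic shift of a boryl group around a cyclopentadiene ring.

Reactant, for my own later reference: a five-membered all-carbon ring, and going round it the atoms run C1, C6, C7, C4, C2 and back to C1. C1 is the one saturated ring carbon; its four neighbours are B8, a hydrogen, C6 and C2. The two ring double bonds are C7-C6 and C2-C4. C6, C7 and C4 each bear one hydrogen. C2 bears none: its neighbours are C1, C4 and the ipso carbon of the chlorophenyl ring. B8 has three neighbours, namely its two methyl groups and C1.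

Now the bonds. The boron changes its ring carbon: B8-C1 breaks and B8-C2 forms, so one bond is lost and one is new, and both methyl groups stay on B8. In the ring, C2-C4 drops to a single bond and C7-C6 drops to a single bond. C1-C6 rises to a double bond and C4-C7 rises to a double bond. The chlorophenyl ring itself has no bond on this list.

In `C[B:8](C)[C:2]1(c2cccc(Cl)c2)[CH:1]=[CH:6][CH:7]=[CH:4]1`, C2 is the saturated ring carbon and bears both the boron and the chlorophenyl ring, and C1 is a double-bonded ring carbon that keeps its hydrogen.

Geometries from B3LYP-D3(BJ)/def2-SVP; on them electronic energies in the gas phase, barriers from the reactant at its lowest located minimum. This step's barrier reads 9.7 kcal/mol at B3LYP-D3(BJ)/def2-SVP and 7.5 kcal/mol at ωB97M-V/def2-TZVP, a move by -2.2 kcal/mol. That move has a median of -1.2 kcal/mol in its class (38 steps computed alike) and runs from -2.2 kcal/mol to -0.5 kcal/mol in eight of ten: this step lies at the lower edge of that span. Add the class's median to a barrier at B3LYP-D3(BJ)/def2-SVP: in eight of ten or more of these steps the sum lay within 1.0 kcal/mol of the barrier at ωB97M-V/def2-TZVP; on a next step of the class allow for as much. This step's own sum, 8.5 kcal/mol, misses its barrier at ωB97M-V/def2-TZVP by 1.0 kcal/mol: within the allowance; with nothing added the two barriers lie 2.2 kcal/mol apart; this step is itself among the 38 steps counted.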